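What sits on and next to the reacting atoms in `CC(C)C[C:5]1=[CH:7][CH2:4]C[CH2:1]1>>CC(C)C[C:5]1=[CH:1]C[CH:4]=[CH:7]1.[H][H]`? The starting molecule is a cyclopentene ring with an isobutyl group on C5. C5 is doubly bonded to C7, and C7 carries one hydrogen and no other group. C4 is bonded to C7, and C1 is bonded to C5; both are ring methylene carbons with two hydrogens each. H4 is one of the pair on C4, and H1 is one of the pair on C1. The fifth ring atom is a further methylene carbon, unlabelled, and it links C4 to C1.

Which bonds change at the hydrogens? H4 and H1 leave the ring as one hydrogen molecule. H4-C4 breaks, C1-H1 breaks, and H4-H1 forms. The two hydrogens come from carbons with one ring atom between them, the unlabelled methylene carbon.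

What becomes of the carbon skeleton? C4 and C1 each keep one hydrogen. C4-C7 rises to a double bond. C5-C1 rises to a double bond. C7-C5 drops to a single bond, and it stands between the two double bonds of the product.

What stays as it was? No ring bond breaks, and the ring remains a ring of five carbons. The isobutyl group stays on C5, which is now doubly bonded to C1 in place of C7. The unlabelled methylene carbon keeps both its hydrogens and is the one saturated ring atom of the product, a cyclopentadiene.

How high is the saddle point that separates the reactant from the cyclopentadiene and the hydrogen molecule?

Each number in a solvent rests on single points at the gas-phase geometries, in electronic energy at B3LYP-D3(BJ)/def2-SVP, and is set against the gas phase; the barrier is counted from the minimum at the reactant end of the path; up to 0.5 kcal/mol counts as about the same. For this step the calculation gives a barrier of 61.1 kcal/mol in the gas phase.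

In acetonitrile the conductor-like model lowers the barrier by 0.8 kcal/mol and SMD lowers it by 0.5 kcal/mol: the second counts as about the same as in the gas phase. In toluene the conductor-like model lowers the barrier by 0.4 kcal/mol and SMD lowers it by 0.1 kcal/mol: both count as about the same as in the gas phase. Acetonitrile and toluene leave the barrier about where the other does, 0.4 kcal/mol apart, both in the conductor-like model.

The charges are IAO charges. The named atoms are the ring carbons C1, C4, C5 and C7 and the hydrogens H4 and H1: H4-C4 and C1-H1 break, H4-H1 forms, C4-C7 and C5-C1 rise to double bonds, and C7-C5 drops to a single bond. The named atoms bear 0.40 e less charge, whatever its sign, at the transition state than at the reactant end of the path. Of every 100 steps computed alike whose named atoms bear over 0.10 e less charge, signs aside, at the transition state, acetonitrile in the conductor-like model lowers the barrier in 31, leaves it about the same in 35 and raises it in 34: this step is one of the 31 with the lower barrier; in SMD acetonitrile leaves this step's barrier about the same.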